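Start with what the forecaster could see, and what it could not. It had the two structures, the bonds that change, the level, the medium and the question asked. It had no number from the calculation. Here is the step, with labels on the reacting atoms: `c1cncc(-[c:4]2[n:5][n:11][cH:2][n:3][n:10]2)c1.[CH:9]#[CH:6]>>c1cncc([C@@:4]23[N:5]=[N:11][C@@H:2]([N:3]=[N:10]2)[CH:6]=[CH:9]3)c1`. The step drawn here, read from left to right, is a Diels-Alder reaction of an azine with an alkyne. Partner A is `c1cncc(-[c:4]2[n:5][n:11][cH:2][n:3][n:10]2)c1`, which bears C2, N3, C4, N5, N10 and N11, and partner B is `[CH:9]#[CH:6]`, which bears C6 and C9.

What can you read off the drawing? Partner A holds a six-membered ring in which four nitrogens and two carbons alternate in pairs: C4, N5, N11, C2, N3, N10. C2 carries a hydrogen, and C4 carries the pyridine ring. Partner B is a triple bond between C9 and C6, with one hydrogen on each carbon. Two new bonds form, C4-C9 and C2-C6, and C9-C6 drops to a double bond. In the product C4 and C2 are linked by three bridges of two atoms each: N5 and N11, N10 and N3, C9 and C6.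

What would you say from this alone? The forecaster reasoned that the four ring nitrogens would pull the lowest empty orbital of partner A down. It reasoned that the pyridine ring on C4 would withdraw a little more. The forecaster concluded that the barrier should be held down by this, even with an alkyne lacking any activating group. The forecaster expected an exothermic step and an early transition state, with both forming bonds still long.

Which new bond should be the shorter? The forecaster reasoned that C2 would be the more accessible and more electrophilic end, and that C2-C6 would be the shorter bond. It reasoned that the pyridine ring would stand in the way at C4 and would draw charge away from that carbon, and that C4-C9 would stay longer.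

Now to the calculation. What follows is electronic energy at ωB97M-V/def2-TZVP on geometries from B3LYP-D3(BJ)/def2-SVP in the gas phase, with each barrier counted from the separated molecules, wherever nothing else is named. How far apart do the frontier orbitals of the two partners lie? The gap from the HOMO of partner A to the LUMO of partner B at B3LYP-D3(BJ)/def2-SVP, 7.6 eV, is larger than the gap from the HOMO of partner B to the LUMO of partner A at B3LYP-D3(BJ)/def2-SVP, 4.8 eV. What does it cost to bring each partner into shape? The electronic distortion energy of partner B at B3LYP-D3(BJ)/def2-SVP in the gas phase, 9.2 kcal/mol, is smaller than that of partner A, 18.8 kcal/mol. The 18.8 kcal/mol of electronic energy to distort partner A, the 9.2 kcal/mol of electronic energy to distort partner B and the electronic interaction energy of -13.8 kcal/mol between them add up to the barrier of 14.2 kcal/mol in electronic energy above the separated molecules at B3LYP-D3(BJ)/def2-SVP in the gas phase. And what height do you take away for this step? The calculation arrives at a barrier that comes to 17.4 kcal/mol in electronic energy above the separated molecules at ωB97M-V/def2-TZVP//B3LYP-D3(BJ)/def2-SVP in the gas phase. The blind forecast of 22.0 kcal/mol for the barrier in electronic energy above the separated molecules at ωB97M-V/def2-TZVP//B3LYP-D3(BJ)/def2-SVP in the gas phase lies 4.6 kcal/mol over the calculated value. The whole step comes with a reaction energy that comes to -38.3 kcal/mol in electronic energy between the separate, relaxed molecules of the two sides at ωB97M-V/def2-TZVP//B3LYP-D3(BJ)/def2-SVP in the gas phase.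

Turn to the geometry of the saddle point. The optimised structure has a C4-C9 distance of 2.23 Å at the transition state. The forecast of 2.36 Å for C4-C9 is 0.13 Å longer than the calculated value and counts as a hit. The other new bond comes with a C2-C6 distance of 2.09 Å. The forecast of 2.20 Å for C2-C6 is 0.11 Å longer than the calculated value and counts as a hit. For comparison, the path ends with a C4-C9 distance of 1.49 Å at the product end of the path and a C2-C6 distance of 1.48 Å.

How much of the bonding has changed by the saddle point? By bond order is meant the Wiberg bond order in the IAO basis, by charge the IAO charge, at B3LYP-D3(BJ)/def2-SVP. Along the path the bonds change in one stage. In the drawn product N10-N3 and N5-N11 are double bonds. The saddle point has N10-N3 with a bond order of 1.61 at the transition state and N5-N11 with a bond order of 1.61. Around C4 you find C4-N10 with a bond order of 1.22 and C4-N5 with a bond order of 1.22. Around C2 you find N3-C2 with a bond order of 1.23 and N11-C2 with a bond order of 1.23. In partner B the same structure shows C9-C6 with a bond order of 2.54.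

And the two new bonds? The saddle point has C4-C9 with a bond order of 0.30 and C2-C6 with a bond order of 0.37. C4-C9 has made 29% of its change in bond order, and C2-C6 has made 35% of its change in bond order. On average the two forming bonds stand at 32% of their change in bond order. The blind forecast that the transition state would be early holds: the transition state is early.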